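The bonds to be made and broken can be read straight off the labelled drawing: `C[O:3][CH2:7][C@:1](C)(N)[CH2:9]N>>C[O:3][C@:1](C)(N)[CH2:7][CH2:9]N`. In this step a carbon-carbon bond forms, a carbon-oxygen bond forms, a carbon-carbon bond breaks and a carbon-oxygen bond breaks; the steps of its class, steps that start from one molecule, taken from two public data sets and computed anew, all share this pattern of bonds between the same elements. For the class it counts which bonds change and which of them share an atom, nothing else in the molecule; no member has more than 10 non-hydrogen atoms.

The reactant is an open-chain diamine that also holds an ether oxygen, and no atom in it bears a formal charge. C1 is a stereocentre that carries no hydrogen: it bears a methyl group, an amino group and two methylene carbons, C7 and C9. C7 carries O3, the oxygen of a methoxy group. C9 carries another amino group. Two bonds form and two break. C7-O3 breaks, which takes the methoxy group off its methylene carbon, and C1-O3 forms, which places that group on the stereocentre. C1-C9 breaks, which takes the aminomethyl arm off C1, and C7-C9 forms, which attaches that arm to C7. At the saddle point the reacting atoms C1, O3, C7 and C9 form a ring of four atoms. The product is new in two places: C1 now bears the methoxy group beside its methyl and amino groups, and C7 now bears C9, which gives a two-carbon link from C1 to the amino group at the end of the chain.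

Electronic energies in the gas phase, barriers from the minimum at the reactant end of the path; both levels on geometries from B3LYP-D3(BJ)/def2-SVP. The barrier of this step: 80.7 kcal/mol at B3LYP-D3(BJ)/def2-SVP; 87.2 kcal/mol at ωB97M-V/def2-TZVP; the move, +6.5 kcal/mol. Among the 95 steps of its class computed alike the median move is +4.9 kcal/mol; between +1.5 kcal/mol and +8.1 kcal/mol lie eight of ten: this step lies inside that span. For a next step of this class computed alike, add the class's median to its barrier at B3LYP-D3(BJ)/def2-SVP and allow 3.4 kcal/mol either way for the barrier at ωB97M-V/def2-TZVP: of the steps counted, eight of ten or more bear that out. 6.5 kcal/mol is this step's miss with nothing added, 1.6 kcal/mol its miss with the median added (80.7 kcal/mol gives 85.6 kcal/mol, against 87.2 kcal/mol at ωB97M-V/def2-TZVP); the second is within the allowance. This step is itself among the 95 steps counted.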